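What sits at the reacting atoms? You can read that off the drawing: `C1CC1[N+:2](=[CH2:3])[O-:8].FC[C:9]#[CH:5]>>FC[C:9]1=[CH:5][CH2:3][N:2](C2CC2)[O:8]1`. As drawn, from left to right, this step is a 1,3-dipolar cycloaddition of a nitrone to an alkyne. Start with the nitrone, `[CH2:3]=[N+:2]([O-:8])C1CC1`. Its nitrogen N2 carries a formal plus charge and a cyclopropyl group, its oxygen O8 carries a formal minus charge, and C3, double-bonded to N2, is a methylene end with two hydrogens. And the partner? In `[CH:5]#[C:9]CF` you have a terminal alkyne: C5 carries one hydrogen, and C9 carries a fluoromethyl group. Which new bonds do you draw? C3-C5 forms between the methylene end and the alkyne carbon with the hydrogen, and O8-C9 forms at the alkyne carbon with the fluoromethyl group. What happens to the multiple bonds already there? C3-N2 drops to a single bond, and C5-C9 drops to a double bond. Now look at the product, `FC[C:9]1=[CH:5][CH2:3][N:2](C2CC2)[O:8]1`: you see a ring of five atoms, and N2 and O8 carry no formal charge in it. No structure was relaxed in a solvent model: each such model acts on the gas-phase geometries as they are; all barriers rest on electronic energies from B3LYP-D3(BJ)/def2-SVP; as its zero a barrier has the separated molecules. This step has a barrier of 5.4 kcal/mol in the gas phase and one of 8.4 kcal/mol in a conductor-like polarizable continuum model of acetonitrile; that makes a shift of +3.0 kcal/mol. With 473 steps of this class counted, the median shift of the barrier is +3.8 kcal/mol; eight of ten lie between +2.3 kcal/mol and +5.1 kcal/mol; this step, itself counted, lies within that span. Should a further step of the class come up, add 3.8 kcal/mol to the value in the gas phase, and the result estimates that step's barrier in the conductor-like model of acetonitrile; that estimate has a margin of 1.5 kcal/mol, the farthest that the span runs from its median; that margin is on the change of medium alone. This step's barrier by the rule is 5.4 kcal/mol plus 3.8 kcal/mol, which is 9.2 kcal/mol, and the calculation in the conductor-like model of acetonitrile has 8.4 kcal/mol, so that 0.8 kcal/mol lies between the two, inside the margin; with nothing added the gap would be 3.0 kcal/mol.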